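Notes to self on the nitrone step. The forecaster could see the structures, the bonds that change, the level, the medium and what was asked. It could not see a single number of the calculation. I start from the same place, the structures: `c1ccc([N+:6](=[CH2:4])[O-:1])cc1.CC(=O)[C:9](C)=[CH2:7]>>CC(=O)[C@:9]1(C)[O:1][N:6](c2ccccc2)[CH2:4][CH2:7]1`.

As drawn, from left to right, this step is a 1,3-dipolar cycloaddition of a nitrone to an alkene.

Partner A is `[CH2:4]=[N+:6]([O-:1])c1ccccc1`, which bears O1, C4 and N6, and partner B is `[CH2:7]=[C:9](C)C(C)=O`, which bears C7 and C9.

Reading partner A: N6 carries the phenyl group, O1 and a double bond to C4, with a formal positive charge on N6 and a formal negative charge on O1. C4 is a methylene end. Reading partner B: C7 is the bare terminal carbon of the double bond, and C9 carries a methyl group and the acetyl group. Two bonds form, C4-C7 and O1-C9. C4-N6 drops to a single bond, and C7-C9 drops to a single bond. The drawn product holds a five-membered ring with the phenyl group on its nitrogen. The questions for this step are how high the climb to that ring is, how long the two forming bonds are at the saddle point, and how far along that point stands.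

The forecaster mistook C4 for the nucleophilic end of the dipole, which in a nitrone is the oxygen. It judged that C7 would be open to attack as the bare terminus of an alkene activated by the conjugated ketone. The forecaster argued that bonding to C9 would be hindered by the methyl and acetyl groups on that carbon. By the same mistake, it thought the oxygen end of the dipole to be the less nucleophilic terminus, though that end is the more nucleophilic one. The forecaster concluded that C4-C7 should be the shorter of the two forming bonds at the transition state. It expected both forming bonds to be long. The forecaster inferred that the transition state would resemble the reactants and be early. The forecaster judged a nitrone with a phenyl group on nitrogen to be moderately reactive and the alkene to be activated. It reasoned that the need to build a quaternary carbon would push the barrier up somewhat. It guessed one figure for that barrier, counted from the complex of the two partners.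

Now the calculation, item by item, each verdict beside its number. On the frontier orbitals, the gap from the HOMO of partner B to the LUMO of partner A at B3LYP-D3(BJ)/def2-SVP, 5.3 eV, is larger than the gap from the HOMO of partner A to the LUMO of partner B at B3LYP-D3(BJ)/def2-SVP, 4.6 eV. Then the energies. Unless something else is named, an energy here is an electronic energy at ωB97M-V/def2-TZVP on geometries from B3LYP-D3(BJ)/def2-SVP in the gas phase and a barrier is counted from the complex of the two partners. The calculation gives a 12.8 kcal/mol barrier at ωB97M-V/def2-TZVP//B3LYP-D3(BJ)/def2-SVP in the gas phase, in electronic energy, above the complex of the two partners. The blind forecast of 13.0 kcal/mol for the barrier in electronic energy above the complex of the two partners at ωB97M-V/def2-TZVP//B3LYP-D3(BJ)/def2-SVP in the gas phase lies 0.2 kcal/mol over the calculated value and counts as a hit. The ring product comes with a -30.1 kcal/mol reaction energy at ωB97M-V/def2-TZVP//B3LYP-D3(BJ)/def2-SVP in the gas phase, in electronic energy, between the minima at the two ends of the path.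

Next, the geometry. The transition state is endo, with the acetyl group as the reference group for endo, and the acetyl carbonyl is turned s-cis to the reacting C7-C9 double bond. The optimised saddle point has C4-C7 at 2.10 Å at the transition state. The forecast of 2.15 Å for C4-C7 is 0.05 Å longer than the calculated value and counts as a hit. The same structure also has O1-C9 at 2.38 Å. The forecast of 2.40 Å for O1-C9 is 0.02 Å longer than the calculated value and counts as a hit. For scale, the path closes on C4-C7 at 1.53 Å at the product end of the path and O1-C9 at 1.47 Å.

How far have the bonds come at that point? By bond order is meant the Wiberg bond order in the IAO basis, by charge the IAO charge, at B3LYP-D3(BJ)/def2-SVP. The saddle point has C4-C7 with a bond order of 0.42 at the transition state and O1-C9 with a bond order of 0.19. C4-C7 has covered 42% of the way to its product bond order, and O1-C9 has covered 20% of the way to its product bond order. On average the two forming bonds stand at 31% of their change in bond order. On the double bonds of the two partners, the calculation shows C4-N6 with a bond order of 1.33 and C7-C9 with a bond order of 1.49. The carbon end of partner A carries a charge of -0.23 e on C4 at the reactant end of the path, against a charge of -0.18 e on C4 at the transition state. Its oxygen end carries a charge of -0.53 e on O1 at the reactant end of the path, against a charge of -0.46 e on O1 at the transition state. The structure has a synchronicity of 0.65 at the transition state. As for the sequence, along the path O1-C9 lags behind C4-C7. Along the path the bonds change in one stage. As to the look of the transition state overall, the blind forecast that the transition state would be early holds: the transition state is early.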